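How high is the barrier of the step `CCC/[CH:5]=[N+:4]1\CCC(=O)[N-:3]1.[CH2:7]=[O:8]>>CCC[C@@H:5]1[N:4]2CCC(=O)[N:3]2[O:8][CH2:7]1`, and how far does that number differ from one level of theory to the next?

Start with the bonds. Two new bonds have to be made, C5-C7 and N3-O8, and the drawing shows no bond that is lost outright. C5-N4 drops to a single bond, and C7-O8 drops to a single bond. Now look at where those atoms stand in the left-hand structure. C5 carries the propyl chain and is double-bonded to N4. N4 bears the formal plus charge and N3 the formal minus charge, and both nitrogens belong to a five-membered ring with two methylene groups and a carbonyl carbon. The partner brings C7 and O8, joined by a double bond. C5 takes up C7, and N3 takes up O8. On the right, both formal charges are gone, and a second five-membered ring has closed through C5, N4, N3, O8 and C7. The two rings share N3 and N4.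

The step drawn here, read from left to right, is a 1,3-dipolar cycloaddition of an azomethine imine to a carbonyl group. This way round is one of two ways in which these two partners could add; calculation alone does not settle which way such partners take in an experiment.

The drawings carry no energy, so two questions stay open. What does the climb to the saddle point come to at the level where the structures were found? And what do other levels give for that climb? The saddle point and the minima on both sides were optimised at B3LYP-D3(BJ)/def2-SVP, and each of the other levels is a single point on those structures.

Here the level is B3LYP-D3(BJ)/def2-SVP in the gas phase, energies are told in electronic energy and a barrier is measured from the separated molecules, save where something else is named. For the geometry's own level, the calculation arrives at a barrier that comes to 11.6 kcal/mol above the separated molecules, in electronic energy at B3LYP-D3(BJ)/def2-SVP in the gas phase. The opening single point brings a barrier that comes to 10.8 kcal/mol above the separated molecules, in electronic energy at B3LYP-D3(BJ)/6-31G(d)//B3LYP-D3(BJ)/def2-SVP in the gas phase. Next comes a barrier that comes to 18.0 kcal/mol above the separated molecules, in electronic energy at M06-2X/def2-TZVP//B3LYP-D3(BJ)/def2-SVP in the gas phase. The saddle point of this step then carries a barrier that comes to 15.4 kcal/mol above the separated molecules, in electronic energy at ωB97M-V/def2-TZVP//B3LYP-D3(BJ)/def2-SVP in the gas phase. The line of levels closes with a barrier that comes to 14.7 kcal/mol above the separated molecules, in electronic energy at ωB97X-D/6-311+G(d,p)//B3LYP-D3(BJ)/def2-SVP in the gas phase.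

Now the other end of the path. How does the right-hand side of the step stand against the left? The geometry's own level assigns the step a 6.3 kcal/mol reaction energy between the separate, relaxed molecules of the two sides, in electronic energy at B3LYP-D3(BJ)/def2-SVP in the gas phase. The single points yield a 6.0 kcal/mol reaction energy between the separate, relaxed molecules of the two sides, in electronic energy at B3LYP-D3(BJ)/6-31G(d)//B3LYP-D3(BJ)/def2-SVP in the gas phase and a 5.1 kcal/mol reaction energy between the separate, relaxed molecules of the two sides, in electronic energy at M06-2X/def2-TZVP//B3LYP-D3(BJ)/def2-SVP in the gas phase. The remaining two levels yield a 2.4 kcal/mol reaction energy between the separate, relaxed molecules of the two sides, in electronic energy at ωB97M-V/def2-TZVP//B3LYP-D3(BJ)/def2-SVP in the gas phase and a 5.6 kcal/mol reaction energy between the separate, relaxed molecules of the two sides, in electronic energy at ωB97X-D/6-311+G(d,p)//B3LYP-D3(BJ)/def2-SVP in the gas phase.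

That leaves the second half of your question: how far does each barrier stand from the one at the geometry's own level? Take the levels in the same order as before. In electronic energy in the gas phase, the change from B3LYP-D3(BJ)/def2-SVP to B3LYP-D3(BJ)/6-31G(d)//B3LYP-D3(BJ)/def2-SVP moves the barrier, counted from the separated molecules, by 0.8 kcal/mol: the two values count as about the same. Then, in electronic energy in the gas phase, the change from B3LYP-D3(BJ)/def2-SVP to M06-2X/def2-TZVP//B3LYP-D3(BJ)/def2-SVP raises the barrier, counted from the separated molecules, by 6.4 kcal/mol. Next, in electronic energy in the gas phase, the change from B3LYP-D3(BJ)/def2-SVP to ωB97M-V/def2-TZVP//B3LYP-D3(BJ)/def2-SVP raises the barrier, counted from the separated molecules, by 3.8 kcal/mol. At the end of the line, in electronic energy in the gas phase, the change from B3LYP-D3(BJ)/def2-SVP to ωB97X-D/6-311+G(d,p)//B3LYP-D3(BJ)/def2-SVP raises the barrier, counted from the separated molecules, by 3.1 kcal/mol.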